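`[Cu:5]<-1(<-[P:2](C(C)(C)C)(C(C)(C)C)C)(<-[CH2:4]=[CH:3]1CO[C@@H]1N(C(N(Cc2cnc(Cl)cc2)CC)=C([C@@H](C1)C)[N+]([O-])=O)C)[B:1]1OC(C)(C(C)(C)O1)C`

I begin with the groups next to the metal. Cu5 holds phosphorus P2, boron B1 of a pinacol boryl group, and the alkene carbons C3 and C4. Here is the step: `[Cu:5]<-1(<-[P:2](C(C)(C)C)(C(C)(C)C)C)(<-[CH2:4]=[CH:3]1CO[C@@H]1N(C(N(Cc2cnc(Cl)cc2)CC)=C([C@@H](C1)C)[N+]([O-])=O)C)[B:1]1OC(C)(C(C)(C)O1)C>>[Cu:5]([C@H:3](CO[C@@H]1N(C)C(=C([N+](=O)[O-])[C@@H](C1)C)N(Cc1ccc(Cl)nc1)CC)[CH2:4][B:1]1OC(C)(C)C(C)(O1)C)<-[P:2](C(C)(C)C)(C)C(C)(C)C`

An arrow in the drawing marks a ligand atom that lends electrons to the metal, and arrows from neighbouring carbons stand for one side-on hold. In the starting complex Cu5 carries di-tert-butylmethylphosphine. B1 sits between the ring's two oxygens. C4 is the end carbon of the alkene. C3 carries a methylene ether that leads to a nitro-bearing ring. That ring also holds an amino group with an ethyl and a chloropyridylmethyl group.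

What happens here is an insertion of an alkene into a copper-boron bond that leaves copper on the inner carbon. I compare the two forms and find the moving atoms. By the drawing, C4-B1 forms while Cu5-B1 and Cu5-C4 break. In the final form I see Cu5 on C3, and P2 still on Cu5. The boryl ring and the side chain ride along.

Which carbon takes the metal? The direction of addition was fixed by the drawing and not chosen by the calculation, and the direction that puts Cu5 on C4 is not told here. Do the nitro group or the chloropyridine join in? No other reactive group of the molecule was tried. Which spin state do I take? All three points were computed with paired spins, as a singlet.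

Now I turn to the shape. Both energies and geometries come from the neural network potential OrbMol v2; OrbMol v2 imitates ωB97M-V/def2-TZVPD, and a small network taught at this level on similar steps corrected energies and geometries alike. How far does Cu5-B1 stretch, and does C4 leave the metal early or late? Cu5-B1 passes from 2.03 Å in the starting form to 2.11 Å at the top of the barrier. Cu5-C4 runs from 2.02 Å in the starting form to 2.00 Å at the top of the barrier and to 2.85 Å in the final form. Where does the new link end up? C4-B1 is 1.56 Å in the final form. The saddle-point length of C4-B1 is left out, as the method fixes it less well. What becomes of the alkene bond? C3-C4 passes from 1.39 Å through 1.49 Å at the top of the barrier to 1.54 Å. Does Cu5 tighten onto C3? In the starting form Cu5-C3 is 2.09 Å, at the top of the barrier 2.00 Å, in the final form 1.96 Å. And what does the phosphine do? In the starting form Cu5-P2 is 2.25 Å, at the top of the barrier 2.19 Å, in the final form 2.23 Å.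

What does the climb cost? Barriers count from the starting minimum, in gas-phase electronic energy. The path crosses a saddle point 12.6 kcal/mol above the start. The barrier comes from a single initial conformer. The step ends 18.7 kcal/mol below its start. I also note 31.3 kcal/mol for the reverse step.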